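I start with the drawing. One partner is `C=C/[CH:9]=[N+:8](/C)[CH2-:7]`. C7 is a bare methylene end with a negative formal charge, N8 carries a methyl group and the positive formal charge, and C9 carries the vinyl group. The other partner is an alkyne, and it comes in two forms. The 2-furyl member uses `C[C:2]#[C:5]c1ccco1`, and the cyanomethyl member uses `C[C:2]#[C:5]CC#N`. Both alkynes carry a methyl group on C2. Only the group on C5 differs. C5 gains a bond, so the change sits directly on a reacting atom. Now the whole step: `C=C/[CH:9]=[N+:8](/C)[CH2-:7].C[C:2]#[C:5]c1ccco1>>C=C[C@H:9]1[N:8](C)[CH2:7][C:2](C)=[C:5]1c1ccco1`. C9-C5 forms. C7-C2 forms. C9-N8 drops to a single bond, and C2-C5 drops from a triple to a double bond. The product holds a ring of five atoms.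

What should the change on C5 do? The forecaster reasoned that the 2-furyl ring conjugates with the triple bond and lowers the acceptor orbital of the alkyne. It reasoned that the cyano group in the other member pulls only inductively through a saturated carbon. The forecaster judged that alkyne a poor dipolarophile. It concluded that the 2-furyl member would have the lower barrier, and that conjugation would open a clear gap between the two.

The setting, unless another is named: electronic energy, ωB97M-V/def2-TZVP//B3LYP-D3(BJ)/def2-SVP, the gas phase, with a barrier measured from the separated molecules. The blind forecast that the 2-furyl member would have the lower barrier does not hold: the barrier in electronic energy above the separated molecules at ωB97M-V/def2-TZVP//B3LYP-D3(BJ)/def2-SVP in the gas phase for the 2-furyl member, 1.0 kcal/mol, is higher than that for the cyanomethyl member, -1.0 kcal/mol. As for the size of the gap, the blind forecast of 3.0 kcal/mol for the gap by which the 2-furyl member would lie below the other, both barriers taken in electronic energy above the separated molecules at ωB97M-V/def2-TZVP//B3LYP-D3(BJ)/def2-SVP in the gas phase, came out 5.0 kcal/mol too large. From one member to the other, the barrier in electronic energy above the separated molecules at ωB97M-V/def2-TZVP//B3LYP-D3(BJ)/def2-SVP in the gas phase of the 2-furyl member lies 2.0 kcal/mol above that of the cyanomethyl member.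

I commit to those energies and turn to the structures at the saddle point. One convention comes in here: by bond order is meant the Wiberg bond order in the IAO basis, by charge the IAO charge, at B3LYP-D3(BJ)/def2-SVP. The change sits on C5. My next question is C9-C5. C9-C5 at the transition state of the 2-furyl member, 2.84 Å, is longer than that bond at the transition state of the cyanomethyl member, 2.57 Å. I note that and move to the other new bond, between the methyl-bearing C2 and the methylene end C7. The 2-furyl member shows C7-C2 at 2.28 Å at the transition state of the 2-furyl member, and the cyanomethyl member shows C7-C2 at 2.31 Å at the transition state of the cyanomethyl member.

Now I compare the two bonds inside each member. At the transition state of the 2-furyl member, C7-C2 is further along than C9-C5. C7-C2 at the transition state of the cyanomethyl member, 2.31 Å, is shorter than C9-C5, 2.57 Å. Next, I place the saddle point on the path: the transition state is early in both members. The reacting carbons come next, and for their charges the two members are about the same in the charge on C9, the charge on C7, the charge on C5 and the charge on C2, all at the transition state.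

That leaves the end of the step. The products are `C=C[C@@H]1C(c2ccco2)=C(C)CN1C` and `C=C[C@@H]1C(CC#N)=C(C)CN1C`, in the order of the members so far. The reaction energy in electronic energy between the separate, relaxed molecules of the two sides at ωB97M-V/def2-TZVP//B3LYP-D3(BJ)/def2-SVP in the gas phase for the cyanomethyl member, -84.5 kcal/mol, is lower than that for the 2-furyl member, -82.7 kcal/mol. One more comparison remains. The barrier in electronic energy above the separated molecules at B3LYP-D3(BJ)/def2-SVP in the gas phase for the cyanomethyl member, -3.6 kcal/mol, and that for the 2-furyl member, -3.5 kcal/mol, are about the same.

Does the barrier go along with the C9-C5 distance in this pair?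

In this pair the lower barrier in electronic energy above the separated molecules at ωB97M-V/def2-TZVP//B3LYP-D3(BJ)/def2-SVP in the gas phase goes with the shorter C9-C5 distance at the transition state.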